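What could the forecaster see, and what not? It had the drawn structures, the list of bonds that change and the level of the calculation, and it had none of the calculated numbers. The step as drawn is `C[C:3]1([OH:8])CC[C:5](=[O:4])[C:1]1(C)C>>C[C:3](CC[C:5]([OH:4])=[C:1](C)C)=[O:8]`. On the left stands a five-membered ring made of C3, C1, C5 and two methylene groups. C3 carries a methyl group and the hydroxyl group O8-H8. C5 carries the carbonyl oxygen O4, and C1, which lies between C3 and C5, carries two methyl groups. On the right the ring is open: C3-C1 breaks, O8-H8 breaks and O4-H8 forms. C3-O8 rises to a double bond, C1-C5 rises to a double bond and C5-O4 drops to a single bond. The atoms O8, H8, O4, C5, C1 and C3 make up a ring of six atoms at the transition state.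

What should such a step cost? The forecaster reasoned that C3-C1 would be weak to begin with, since it joins two fully substituted carbons. The forecaster judged that moving a proton between two oxygens while a carbon-carbon bond breaks, with no solvent or base to assist, would be the main cost of the barrier. It guessed a figure for that height from this. The forecaster expected the step to cost energy overall, since the product would be an enol in place of a ketone. It reasoned that such a step should have a transition state resembling the product. That should mean a stretched C3-C1 bond and a lengthened O8-H8 bond, and the forecaster guessed a value for each. The forecaster concluded that the transition state would be late.

What has to be known, then? Energies come first. Unless something else is named, an energy here is an electronic energy at ωB97M-V/def2-TZVP on geometries from B3LYP-D3(BJ)/def2-SVP in the gas phase, and a barrier is counted from the minimum at the reactant end of the path. What does the whole step cost between its two ends? The calculation gives a reaction energy in electronic energy between the minima at the two ends of the path at ωB97M-V/def2-TZVP//B3LYP-D3(BJ)/def2-SVP in the gas phase that comes to 13.0 kcal/mol. And how high is the crossing? The path has a barrier in electronic energy above the minimum at the reactant end of the path at ωB97M-V/def2-TZVP//B3LYP-D3(BJ)/def2-SVP in the gas phase that comes to 44.9 kcal/mol. The blind forecast of 41.0 kcal/mol for the barrier in electronic energy above the minimum at the reactant end of the path at ωB97M-V/def2-TZVP//B3LYP-D3(BJ)/def2-SVP in the gas phase lies 3.9 kcal/mol under the calculated value.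

Does anything stand between the two ends, or is there one crossing? The path has a single stage. The crossing comes with a single imaginary frequency of 892i cm-1. Which bonds move in that mode? O4-H8 makes up 57% of the stretching of the three forming and breaking bonds in the imaginary mode, and O8-H8 makes up 41% of the stretching of the three forming and breaking bonds in the imaginary mode. C3-C1 makes up 2% of the stretching of the three forming and breaking bonds in the imaginary mode.

Now the lengths, one bond at a time, beginning with the bond that gives up the proton. The optimised structures have O8-H8 at 0.97 Å at the reactant end of the path and O8-H8 at 1.14 Å at the transition state. The forecast of 1.25 Å for O8-H8 is 0.11 Å longer than the calculated value. Where the proton stands between the oxygens is a matter of two distances, and O4-H8 at the transition state, 1.30 Å, is longer than O8-H8, 1.14 Å. The open-chain enol has O4-H8 at 0.98 Å at the product end of the path.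

The carbon-carbon bond is the remaining length to check. Here the calculation has C3-C1 at 1.56 Å at the reactant end of the path and C3-C1 at 2.39 Å at the transition state. The forecast of 2.15 Å for C3-C1 is 0.24 Å shorter than the calculated value.

Two further measures come next. By bond order is meant the Wiberg bond order in the IAO basis, by charge the IAO charge, at B3LYP-D3(BJ)/def2-SVP. What happens to the charges on the two oxygens? The calculation has O8 with a charge of -0.54 e at the reactant end of the path and O8 with a charge of -0.44 e at the transition state. The other oxygen shows O4 with a charge of -0.40 e at the reactant end of the path and O4 with a charge of -0.52 e at the transition state. And the proton in transit? The charges are H8 with a charge of 0.33 e at the reactant end of the path and H8 with a charge of 0.33 e at the transition state.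

How far has each bond come at the crossing? The three forming and breaking bonds show a bond order of 0.34 for O4-H8, a bond order of 0.51 for O8-H8 and a bond order of 0.27 for C3-C1. The three bonds that only change in order show a bond order of 1.37 for C3-O8, a bond order of 1.40 for C1-C5 and a bond order of 1.33 for C5-O4. As a share of the whole change, O4-H8 has made 44% of its change in bond order, and O8-H8 has made 45% of its change in bond order. C3-C1 has made 71% of its change in bond order. At the transition state, O8-H8 and O4-H8 are about equally far along. At the transition state, C3-C1 is further along than O4-H8, and at the transition state, C3-C1 is further along than O8-H8. On average the three forming and breaking bonds stand at 53% of their change in bond order at the transition state. The blind forecast that the transition state would be late does not hold: this is a central transition state.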